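`CC[C:2](=[O:8])/[CH:6]=[C:7](/C)[O:4][C:1](=O)SC>>CC/[C:2]([O:8][C:1](=O)SC)=[CH:6]/[C:7](C)=[O:4]`

`CC[C:2](=[O:8])/[CH:6]=[C:7](/C)[O:4][C:1](=O)OC>>CC/[C:2]([O:8][C:1](=O)OC)=[CH:6]/[C:7](C)=[O:4]`

Read from left to right, both reactions drawn here are of one class: each is a 1,5-shift of an acyl group between the two oxygens of an enol ester of a 1,3-dicarbonyl compound.

Same in the methylthio member and the methoxy member: the chain between the two oxygens, and every bond that changes along it. In each reactant, C2 is a ketone carbon. It carries an ethyl group and a double bond to O8, and it is bonded to C6. C6 bears one hydrogen and a double bond to C7. C7 carries a methyl group and O4, and O4 links to C1, the carbonyl carbon of the acyl group.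

In both reactions, O8-C1 forms and O4-C1 breaks. Along the chain, C2-C6 rises to a double bond, C7-O4 rises to a double bond, O8-C2 drops to a single bond and C6-C7 drops to a single bond.

One group differs. C1 bears a methylthio group, attached through sulfur, in the methylthio member, and a methoxy group, attached through oxygen, in the methoxy member. This group sits directly on C1, the atom that gains one bond to oxygen and loses another.

Each product is an isomer of its reactant and again an enol ester. C7 is now the ketone carbon, and C2, with its ethyl group, carries O8 and the acyl group.

The numbers compared are barriers at B3LYP-D3(BJ)/def2-SVP in the gas phase; each structure is optimised at B3LYP-D3(BJ)/def2-SVP, and the harmonic frequencies are computed on it at the same level; a gap is called only where it is larger than 1.0 kcal/mol; the zero of both barriers is the reactant at its lowest located minimum; 298.15 K and 1 atm, ideal gas, are the conditions of the free energies.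

In electronic energy, the methylthio member has a barrier of 18.4 kcal/mol and the methoxy member one of 17.1 kcal/mol; between the two lies a gap of 1.3 kcal/mol, the methoxy member being the lower.

The barriers in free energy are 18.0 kcal/mol for the methylthio member and 17.0 kcal/mol for the methoxy member; the gap, 1.0 kcal/mol, is too close to call.

The change from electronic energy to free energy moves the methylthio member's barrier by -0.4 kcal/mol and the methoxy member's by -0.1 kcal/mol; with its sign, as the methoxy member's barrier less the methylthio member's, the gap reads -1.3 kcal/mol and then -1.0 kcal/mol: a move of 0.3 kcal/mol.

For the 311 pairs counted in this class, which 235 reactions make up, the same change of the kind of energy moves a barrier by 0.6 kcal/mol in the median and a pair's gap by 0.4 kcal/mol, sizes without sign; eight of ten gaps move by 0.7 kcal/mol or less; of the 175 pairs whose gap is called in electronic energy, the order in free energy is the same in 148, the reverse in none and too close to call in 27; this pair is among those counted.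

When a further pair of the class is taken up, the gap in free energy is estimated as the gap in electronic energy, plus or minus 0.7 kcal/mol in eight cases of ten; the barriers themselves move somewhat further: 0.6 kcal/mol in the median against 0.4 kcal/mol, less than twice as far; what is counted is what the change of the kind of energy does to a pair's gap, not the error of the harmonic treatment.

The gap of this pair moves by 0.3 kcal/mol, which lies within the 0.7 kcal/mol that covers eight cases of ten; and the order that is called in electronic energy cannot be called in free energy.

How often such an estimate holds was counted on some computed cases of the class; for further cases it may hold less often.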